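`CO[C@@H:6]1[C:8](=O)[CH:1]=[C:5]1c1ccc(Br)cc1`

How can one saddle point have several barriers, and which of them is the barrier?

Let us start from the molecule and leave the energies aside for a moment. The four-membered ring holds C5, C6, C8 and C1. C6 carries the methoxy group and a hydrogen, and it is bonded to C8, the carbonyl carbon. C1 carries a hydrogen and stands between that carbonyl carbon and C5, which bears the bromophenyl group. C1 and C5 share the double bond of the ring. Here is the step: `CO[C@@H:6]1[C:8](=O)[CH:1]=[C:5]1c1ccc(Br)cc1>>CO/[CH:6]=[C:5](\c1ccc(Br)cc1)[CH:1]=[C:8]=O`.

The step drawn here, read from left to right, is an electrocyclic ring opening of a cyclobutenone to a vinylketene.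

Read across the arrow. C8-C6 breaks, and the ring is open. C8-C1 rises to a double bond, C5-C6 rises to a double bond, and C1-C5 drops to a single bond. The methoxy group stays on C6, and the bromophenyl group stays on C5.

So how high is the saddle point of this change? And what happens to that height as we pass from one kind of energy to the next? Does the treatment of the low modes move it? Does the standard state?

We begin with the convention: barriers are counted from the reactant at its lowest located minimum; unless something else is named they are given in electronic energy, in the gas phase, at ωB97M-V/def2-TZVP//B3LYP-D3(BJ)/def2-SVP. The saddle point presents a barrier in electronic energy above the reactant at its lowest located minimum at ωB97M-V/def2-TZVP//B3LYP-D3(BJ)/def2-SVP in the gas phase that comes to 25.6 kcal/mol. Every figure from here on belongs to that same saddle point, and each one is correct for its own kind of energy.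

Now we climb the ladder one rung at a time. The next rung holds a barrier in electronic energy with zero-point energy above the reactant at its lowest located minimum at ωB97M-V/def2-TZVP//B3LYP-D3(BJ)/def2-SVP in the gas phase that comes to 23.8 kcal/mol. Taken as a shift, going from electronic energy to electronic energy with zero-point energy at B3LYP-D3(BJ)/def2-SVP in the gas phase lowers the barrier, counted from the reactant at its lowest located minimum, by 1.8 kcal/mol. Enthalpy comes next, with a barrier in enthalpy above the reactant at its lowest located minimum at ωB97M-V/def2-TZVP//B3LYP-D3(BJ)/def2-SVP in the gas phase that comes to 23.9 kcal/mol. Free energy brings a barrier in free energy (harmonic, 1 atm) above the reactant at its lowest located minimum at ωB97M-V/def2-TZVP//B3LYP-D3(BJ)/def2-SVP in the gas phase that comes to 23.5 kcal/mol. Seen as a shift, going from electronic energy to free energy (harmonic, 1 atm) at B3LYP-D3(BJ)/def2-SVP in the gas phase lowers the barrier, counted from the reactant at its lowest located minimum, by 2.1 kcal/mol.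

The low modes are the next thing to vary. Their treatment after Grimme brings a barrier in free energy (low modes after Grimme, 1 atm) above the reactant at its lowest located minimum at ωB97M-V/def2-TZVP//B3LYP-D3(BJ)/def2-SVP in the gas phase that comes to 23.7 kcal/mol.

One choice remains. The standard state of the free energy of a dissolved species is the reference concentration at which each species is taken to stand. On that molar reference, the harmonic treatment shows a barrier in free energy (harmonic, 1 M) above the reactant at its lowest located minimum at ωB97M-V/def2-TZVP//B3LYP-D3(BJ)/def2-SVP in the gas phase that comes to 23.5 kcal/mol. With the Grimme treatment, the same reference shows a barrier in free energy (low modes after Grimme, 1 M) above the reactant at its lowest located minimum at ωB97M-V/def2-TZVP//B3LYP-D3(BJ)/def2-SVP in the gas phase that comes to 23.7 kcal/mol.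

Where does the step lead, then? The step ends with a reaction energy in electronic energy between the minima at the two ends of the path at B3LYP-D3(BJ)/def2-SVP in the gas phase that comes to -0.7 kcal/mol. The path closes on a reaction energy in electronic energy between the minima at the two ends of the path at ωB97M-V/def2-TZVP//B3LYP-D3(BJ)/def2-SVP in the gas phase that comes to 1.3 kcal/mol.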